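Student: How high is the barrier for opening this small ring with a nitrogen shift, and how well can it be judged from the drawings alone?

Let us begin with what the forecaster could see, and what not. It had the two structures, the reactant `[H]/N=[C:5]1\[O:3][C:9]1(C)[N:8]=C` and the product `[H]/N=[C:5](/[N:8]=C)[C:9](C)=[O:3]`, the list of bonds that change, and the method to be used. It had no energy, no length and no bond order from any calculation.

The drawings themselves say this. In the reactant O3, C5 and C9 make a three-membered ring. C5 carries an exocyclic imino group, and C9 carries a methyl group and the nitrogen N8. In the product the ring is open. C9-N8 breaks, C5-O3 breaks, and C5-N8 forms. The oxygen stays on C9, where the product is drawn with a carbonyl group. The reacting atoms C5, O3, C9 and N8 form a ring of four atoms at the transition state.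

Now the forecast. The forecaster reasoned that opening the small ring and making a carbon-oxygen double bond should put the product well below the reactant. It thought that the lone pair on N8 could reach toward C5 while the ring bond to O3 stretches, so that the migration would be assisted. The forecaster argued that the exocyclic imino group would share the positive character developing at C5. From these helps it expected a barrier of middling height. The forecaster reasoned that the lone pair would engage before much bond breaking, and that the step should release much energy. It therefore expected a transition state of reactant-like look, in which the breaking ring bond would be stretched only somewhat and the new bond to nitrogen would still be long.

Next, the geometry of the saddle point. The calculation gives C9-N8 at 1.85 Å and C5-O3 at 2.30 Å and C5-N8 at 2.36 Å at the transition state. To judge how much bonding is left at these distances we need a convention: charges are IAO charges and bond orders are Wiberg bond orders in the IAO basis, at B3LYP-D3(BJ)/def2-SVP on the data set's geometries. With it, the calculation gives a C9-N8 bond order of 0.45 at the transition state, a C5-O3 bond order of 0.19 and a C5-N8 bond order of 0.26. The bond from C9 to the oxygen is described by a C9-O3 bond order of 1.54. On how far each bond has changed: C5-O3 stands at 87% of its change in bond order, and C9-N8 stands at 58% of its change in bond order. For the new bond, C5-N8 stands at 22% of its change in bond order. As an average, the three forming and breaking bonds have made 56% of their change in bond order on average. The charges at the four reacting atoms come out as C5 with a charge of 0.22 e, O3 with a charge of -0.51 e and N8 with a charge of -0.28 e.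

Now the question of height arises, and a convention comes with it: unless something else is named, an energy here is an electronic energy at B3LYP-D3/TZVP in the gas phase, and a barrier is counted from the reactant as the data set optimised it on its own. The energies are the RGD1 data set's own, at B3LYP-D3/TZVP; the set assigned the saddle point to this reaction with a trained classifier and reports no path followed from it at a DFT level; bond orders and charges are ours, at B3LYP-D3(BJ)/def2-SVP on the data set's geometries. The data set lists this step in the opposite direction: the side told here as the reactant is the one that it lists as the product, and the barrier told here is counted from the data set's own energies of the saddle point and of that side. For the climb, the calculation gives a barrier in electronic energy at B3LYP-D3/TZVP in the gas phase (above the reactant as the data set optimised it on its own) that comes to 40.1 kcal/mol. Between the two sides, the calculation gives a -28.4 kcal/mol reaction energy in electronic energy at B3LYP-D3/TZVP in the gas phase (between the molecules of the two sides, each as the data set optimised it on its own). For the way back, the calculation gives a reverse barrier in electronic energy at B3LYP-D3/TZVP in the gas phase (above the product as the data set optimised it on its own) that comes to 68.4 kcal/mol.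

That leaves the verdicts, item by item. On the barrier: the blind forecast of 20.0 kcal/mol for the barrier in electronic energy at B3LYP-D3/TZVP in the gas phase (above the reactant as the data set optimised it on its own) came out 20.1 kcal/mol too low. On the ring bond that breaks: the blind forecast of 1.95 Å for C5-O3 at the transition state came out 0.35 Å too short. On the bond that forms: the forecast of 2.15 Å for C5-N8 came out 0.21 Å too short. On the look of the saddle point: the blind forecast that the transition state would be early does not hold: this is a central transition state.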